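Begin with the frontier orbitals of the two molecules in front of you: partner A is `[CH2:3]=[N+:8]1CCC(=O)[N-:9]1`, which bears C3, N8 and N9, and partner B is `[CH2:5]=[N:4]C1CC1`, which bears N4 and C5. Energies are given in electronic energy at B3LYP-D3(BJ)/def2-SVP in the gas phase, unless something else is named, and a barrier is counted from the complex of the two partners. Partner A brings the HOMO of partner A at -6.2 eV at B3LYP-D3(BJ)/def2-SVP and the LUMO of partner A at -1.7 eV at B3LYP-D3(BJ)/def2-SVP. Partner B brings the HOMO of partner B at -7.0 eV at B3LYP-D3(BJ)/def2-SVP and the LUMO of partner B at -0.3 eV at B3LYP-D3(BJ)/def2-SVP. Which pairing of a filled orbital with an empty one is the closer? The gap from the HOMO of partner A to the LUMO of partner B at B3LYP-D3(BJ)/def2-SVP, 5.9 eV, is larger than the gap from the HOMO of partner B to the LUMO of partner A at B3LYP-D3(BJ)/def2-SVP, 5.3 eV.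

Keep those numbers in mind and look at the step itself, as drawn: `O=C1CC[N+:8](=[CH2:3])[N-:9]1.C1CC1[N:4]=[CH2:5]>>O=C1CC[N:8]2[CH2:3][CH2:5][N:4](C3CC3)[N:9]12`. As drawn, from left to right, this step is a 1,3-dipolar cycloaddition of an azomethine imine to an imine. This way round is computed here as a rival to the other one; whether partners of these two kinds take it in an experiment is not said here. What has to happen? Two bonds form, C3-C5 and N9-N4. C3-N8 drops to a single bond, and C5-N4 drops to a single bond. You can read the neighbours off the drawing too: C3 and C5 are both methylene ends, the cyclopropyl group stands on N4, and N9 is joined to the carbonyl carbon. The formal charges are drawn on N8, positive, and N9, negative. The product carries a new ring of five atoms beside the old one.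

Charges are IAO charges and bond orders are Wiberg bond orders in the IAO basis. Now ask yourself: do the two new bonds grow level, or does one of them run ahead? And where on the path does the saddle point lie? The optimised saddle point has C3-C5 at 1.93 Å and N9-N4 at 2.40 Å at the transition state. Its bond orders are a C3-C5 bond order of 0.53 and an N9-N4 bond order of 0.23. Compare a C3-C5 distance of 1.55 Å at the product end of the path and an N9-N4 distance of 1.39 Å. As for the sequence, along the path N9-N4 lags behind C3-C5, and the two forming bonds have made 38% of their change in bond order on average at the transition state. The transition state is early, and the path runs in one stage.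

Which partner gives electrons on the way up? Partner A has given up 0.06 e of charge at the transition state, and partner B has taken up 0.06 e of charge at the transition state. What does it cost to bend each partner into shape? Partner A needs 16.7 kcal/mol of electronic energy to distort partner A into its transition-state shape at B3LYP-D3(BJ)/def2-SVP in the gas phase, and partner B needs 10.8 kcal/mol of electronic energy to distort partner B into its transition-state shape at B3LYP-D3(BJ)/def2-SVP in the gas phase. Against those two costs stands an electronic interaction energy of -18.4 kcal/mol between the two distorted partners at the transition state at B3LYP-D3(BJ)/def2-SVP in the gas phase.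

How high is the climb, then? The calculation gives a barrier in electronic energy above the complex of the two partners at B3LYP-D3(BJ)/def2-SVP in the gas phase that comes to 19.6 kcal/mol. And where does the step end? It closes with a reaction energy in electronic energy between the minima at the two ends of the path at B3LYP-D3(BJ)/def2-SVP in the gas phase that comes to -6.6 kcal/mol.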